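`[CH2:2]=[S+:3][O-:5].O=C/[CH:6]=[CH:4]/C(F)(F)F`

Two bonds have to be made, C2-C6 and O5-C4, and the reaction that calls for them is `[CH2:2]=[S+:3][O-:5].O=C/[CH:6]=[CH:4]/C(F)(F)F>>O=C[C@H:6]1[CH2:2][S:3][O:5][C@@H:4]1C(F)(F)F`.

As drawn, from left to right, this step is a 1,3-dipolar cycloaddition of a sulfine (a thiocarbonyl oxide) to an alkene.

What does each partner bring? The sulfine `[CH2:2]=[S+:3][O-:5]` is an open chain of three atoms: the methylene carbon C2, double-bonded to S3, which carries a positive formal charge, and the terminal O5, which carries a negative one. The alkene `O=C/[CH:6]=[CH:4]/C(F)(F)F` has its double bond between C6 and C4, with one hydrogen on each of these carbons. C6 bears the formyl group, C4 the trifluoromethyl group, and the two groups are drawn trans across the double bond.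

What joins what? The new bond C2-C6 links the methylene end of the sulfine to the carbon with the formyl group, and the new bond O5-C4 links its oxygen to the carbon with the trifluoromethyl group. The product `O=C[C@H:6]1[CH2:2][S:3][O:5][C@@H:4]1C(F)(F)F` is a five-membered ring with sulfur and oxygen as neighbours, and it carries no formal charges.

What becomes of the two double bonds? C2-S3 drops to a single bond, and C6-C4 drops to a single bond. C6 and C4 are stereocentres in the product, each drawn with a defined configuration.

A reaction energy is the difference between the separate, relaxed molecules of the two sides; electronic energies in the gas phase are used throughout; only the level of the energy changes: the geometries are those of B3LYP-D3(BJ)/def2-SVP.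

The reaction energy of this step is -44.2 kcal/mol at B3LYP-D3(BJ)/def2-SVP, -25.1 kcal/mol at B3LYP-D3(BJ)/def2-TZVP; that is a shift of +19.1 kcal/mol.

For this class (512 counted steps), the same change of level shifts the reaction energy by +18.3 kcal/mol in the median, by +17.3 kcal/mol to +19.8 kcal/mol in eight of ten; this step, one of those counted, lies inside that span.

For a further step of this class, its reaction energy at B3LYP-D3(BJ)/def2-SVP plus 18.3 kcal/mol stands for the one at B3LYP-D3(BJ)/def2-TZVP, give or take 1.5 kcal/mol (how far the span above reaches from its median); such a margin covers the move from one level to the other and says nothing of the error left at the second.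

This step by the rule: -44.2 kcal/mol plus 18.3 kcal/mol comes to -25.9 kcal/mol, where B3LYP-D3(BJ)/def2-TZVP gives -25.1 kcal/mol; the difference, 0.8 kcal/mol, is inside the margin.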